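Notes to self: the bonds to make and break in `CS[C:6](=[S:4])[O:9][C@@:3](C)(C(C)C)[CH3:5]>>CS[C:6]([SH:4])=[O:9].CC(C)[C:3](C)=[CH2:5]` come first. H5-S4 forms. H5-C5 breaks. C3-O9 breaks. As drawn, from left to right, this step is a Chugaev elimination. The left side is a single molecule, a dithiocarbonate ester. Its C6 carries S4 as a thione sulphur, a methylthio group and O9, and O9 links C6 to C3. C3 has four neighbours: O9, a methyl group, an isopropyl group and C5, a methyl carbon whose three hydrogens include H5. The right side has two molecules. One is a small thiol: C6 bears O9 as a carbonyl oxygen, S4 as a sulphur with the former H5 on it, and the methylthio group. The other is an alkene with C5 as its methylene end, double-bonded to C3, and C3 bears a methyl and an isopropyl group. H5 leaves C5 and passes to S4, and O9 leaves C3. C5-C3 rises to a double bond, O9-C6 rises to a double bond, and C6-S4 drops to a single bond. At the transition state, H5, S4, C6, O9, C3 and C5 form a ring of six atoms. The geometries come from B3LYP-D3(BJ)/def2-SVP and stay the same at both levels; the comparison is of electronic energies in the gas phase; each reaction energy is taken between the separate, relaxed molecules of the two sides. The reaction energy of this step is 6.3 kcal/mol at B3LYP/def2-SVP, 15.0 kcal/mol at B3LYP-D3(BJ)/def2-SVP; the shift is +8.7 kcal/mol. Over 148 counted steps of this class, the median shift is +7.6 kcal/mol and eight of ten fall between +5.4 kcal/mol and +10.0 kcal/mol; this step is among those counted and lies inside that span. Given a further step of the class, the reaction energy at B3LYP-D3(BJ)/def2-SVP is estimated as the one at B3LYP/def2-SVP plus 7.6 kcal/mol, usually to within 2.4 kcal/mol, that span's farthest reach from its median; such a margin covers the move from one level to the other and says nothing of the error left at the second. Applied to this step, the rule turns 6.3 kcal/mol into 13.9 kcal/mol (plus 7.6 kcal/mol), where B3LYP-D3(BJ)/def2-SVP gives 15.0 kcal/mol; the difference, 1.1 kcal/mol, is inside the margin.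

How often such an estimate holds was counted on some computed cases of the class; for further cases it may hold less often.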